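Take the reaction `O=[S@:4]1[CH2:8][CH:2]=[CH:9][C@@H:5](c2ccc(C(F)(F)F)cc2)[O:7]1>>O=[S:4]=[O:7].FC(F)(F)c1ccc(/[CH:5]=[CH:9]/[CH:2]=[CH2:8])cc1`, and begin with the bonds you have to break and make: C8-S4 and C5-O7 break, C8-C2 rises to a double bond, and so do C9-C5 and O7-S4. The step drawn here, read from left to right, is a retro-hetero-Diels-Alder loss of sulfur dioxide from a sultine to a diene.

What are you looking at on the left? One molecule with a six-membered ring, and you can walk round it: S4, C8, C2, C9, C5, O7, and back to S4. S4 is the sulfur. Besides its ring bonds to C8 and O7, it carries an exocyclic oxygen by a double bond. C8 is a methylene group. C2 and C9 each bear one hydrogen and share the one carbon-carbon double bond of the ring. C5 bears one hydrogen and a benzene ring, and that benzene ring has the trifluoromethyl group para to C5. O7 links C5 to S4. Two stereocentres are drawn, one at S4 and one at C5.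

And the old double bond? C2-C9 drops to a single bond. What is new on the right? Two separate molecules stand there. One is sulfur dioxide, where S4 bears O7 and its exocyclic oxygen and nothing else. The other is an open-chain diene with a terminal methylene group at C8 and the aryl ring at C5. Its C9-C5 double bond is drawn trans, and the stereocentres of the ring are gone.

On geometries from B3LYP-D3(BJ)/def2-SVP throughout: electronic energies in the gas phase, with barriers from the reactant at its lowest located minimum. At M06-2X/def2-TZVP this step's barrier is 20.5 kcal/mol, at ωB97M-V/def2-TZVP 20.5 kcal/mol: a move by 0.0 kcal/mol. That move has a median of -0.1 kcal/mol in its class (82 steps computed alike) and runs from -0.9 kcal/mol to +0.4 kcal/mol in eight of ten: this step lies inside that span. A small median move, -0.1 kcal/mol: what counts on a next step of this class computed alike is the allowance, 0.8 kcal/mol around the barrier at M06-2X/def2-TZVP with the median added: it held in eight of ten or more of these steps. On this step itself 20.5 kcal/mol with the median added gives 20.4 kcal/mol, 0.1 kcal/mol from the 20.5 kcal/mol at ωB97M-V/def2-TZVP: within that allowance; with nothing added the two barriers lie 0.0 kcal/mol apart; this step is itself among the 82 steps counted.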